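We begin with the ring of six reacting atoms at the saddle point of `c1coc(/[CH:3]=[CH:4]/[CH:7]=[CH2:1])c1.C/[CH:2]=[CH:9]\C=O>>C[C@H:2]1[CH2:1][CH:7]=[CH:4][C@H:3](c2ccco2)[C@H:9]1C=O`: C1, C7, C4, C3, C9 and C2, in that order around it. As drawn, from left to right, this step is a Diels-Alder reaction. On the left we have a chain of four carbons, C3, C4, C7 and C1, with a five-membered oxygen ring on C3, and a partner with a double bond C2-C9. C2 carries a methyl group and C9 a formyl group. Two new bonds form, C1-C2 and C3-C9. C7-C4 rises to a double bond, and C1-C7, C4-C3 and C2-C9 each drop to a single bond. This saddle point is exo, with the formyl group as the reference group for that word.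

The saddle point and the minima on both sides were optimised at B3LYP-D3(BJ)/def2-SVP in gas phase, and every other level is a single point on those structures. So what do we ask of them? How high is the barrier at each level, and how far does it stand from the barrier at the geometry's own level? For the energies, what follows is electronic energy at B3LYP-D3(BJ)/def2-SVP in the gas phase, with each barrier counted from the separated molecules, wherever nothing else is named.

We take the shifts now, one level at a time. Going from B3LYP-D3(BJ)/def2-SVP to B3LYP/6-31G(d)//B3LYP-D3(BJ)/def2-SVP, in electronic energy in the gas phase, raises the barrier, counted from the separated molecules, by 9.6 kcal/mol. Next we put a different functional and a different basis set on the board, and going from B3LYP-D3(BJ)/def2-SVP to ωB97X-D/def2-TZVP//B3LYP-D3(BJ)/def2-SVP, in electronic energy in the gas phase, raises the barrier, counted from the separated molecules, by 6.9 kcal/mol. With those shifts in front of us, we write out the barriers themselves: one set of structures, the saddle point and the minima on both sides as optimised at B3LYP-D3(BJ)/def2-SVP, gives a barrier in electronic energy above the separated molecules in the gas phase of 11.4 kcal/mol at B3LYP-D3(BJ)/def2-SVP, 21.0 kcal/mol at B3LYP/6-31G(d), 10.3 kcal/mol at B3LYP-D3(BJ)/6-31G(d) and 18.3 kcal/mol at ωB97X-D/def2-TZVP.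

Now we look at the other end of the path, the product `C[C@H]1CC=C[C@H](c2ccco2)[C@H]1C=O`. What does the whole step release at each level? The calculation gives a reaction energy of -35.0 kcal/mol in electronic energy between the separate, relaxed molecules of the two sides at B3LYP-D3(BJ)/def2-SVP in the gas phase. Beside it we write a reaction energy of -24.1 kcal/mol in electronic energy between the separate, relaxed molecules of the two sides at B3LYP/6-31G(d)//B3LYP-D3(BJ)/def2-SVP in the gas phase. The next entry on the board is a reaction energy of -34.9 kcal/mol in electronic energy between the separate, relaxed molecules of the two sides at B3LYP-D3(BJ)/6-31G(d)//B3LYP-D3(BJ)/def2-SVP in the gas phase. The last entry is a reaction energy of -39.1 kcal/mol in electronic energy between the separate, relaxed molecules of the two sides at ωB97X-D/def2-TZVP//B3LYP-D3(BJ)/def2-SVP in the gas phase.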